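The discussion opens with the labelled structures: `C[C@@]1(S(C)(=O)=O)C[C@H:7]2[C:1](=O)[O:6][C@@H:5]1[CH:2]=[CH:9]2>>O=[C:1]=[O:6].C[C@@]1(S(C)(=O)=O)C[CH:7]=[CH:9][CH:2]=[CH:5]1`. In the reactant, C1 carries a carbonyl oxygen and is bonded to the ring oxygen O6, and these atoms form an ester group in one bridge of the bicyclic skeleton. O6 is bonded to C5, which carries one hydrogen and stands next to a quaternary ring carbon bearing a methyl group and a methylsulfonyl group. At the other end of that bridge, C7 carries one hydrogen and stands next to a methylene group. C2 and C9 share the double bond of a second bridge between C5 and C7.

As drawn, from left to right, this step is a retro-Diels-Alder loss of carbon dioxide from the bicyclic adduct of a 2-pyrone and an alkene.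

As drawn, C7-C1 and C5-O6 break. O6-C1 rises to a double bond in carbon dioxide, C7-C9 and C2-C5 rise to double bonds in the six-membered ring, and C9-C2 drops to a single bond.

From the structures one would expect electrons to move in a cycle and the path to run in a single stage. The forecaster reasoned that the polar bond C5-O6 would lengthen first because its oxygen would push electron density toward the carbonyl. The plain carbon-carbon bond C7-C1 was thought to have less reason to lengthen first. The forecaster concluded that the transition state would be central, with both bonds stretched there. The barrier should reflect the cost of breaking two sigma bonds in one cyclic array of electrons, partly offset by delocalization.

Turning to the path, the level is B3LYP-D3(BJ)/def2-SVP in the gas phase, the energies are given in electronic energy and a barrier is counted from the minimum at the reactant end of the path, unless something else is named. By bond order is meant the Wiberg bond order in the IAO basis, by charge the IAO charge. The atoms to watch on the climb are C1, O6, C5 and C7. 24% into the stretch of the path in which the bonds change, the electronic energy at B3LYP-D3(BJ)/def2-SVP in the gas phase stands at 22.0 kcal/mol above the minimum at the reactant end of the path; C7-C1 is 1.56 Å long (bond order 0.88), C5-O6 is 1.90 Å long (0.62).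

Where does the transition state lie? The transition state lies at 51% of the stretch of the path in which the bonds change. At that saddle point the calculation gives a 38.2 kcal/mol barrier at ωB97M-V/def2-TZVP//B3LYP-D3(BJ)/def2-SVP in the gas phase, in electronic energy, above the minimum at the reactant end of the path. Its counterpart along the path itself is a 29.9 kcal/mol barrier at B3LYP-D3(BJ)/def2-SVP in the gas phase, in electronic energy, above the minimum at the reactant end of the path. The blind forecast of 33.0 kcal/mol for the barrier in electronic energy above the minimum at the reactant end of the path at B3LYP-D3(BJ)/def2-SVP in the gas phase proved 3.1 kcal/mol too high.

How far have C7-C1 and C5-O6 come at the saddle point? The blind forecast that the transition state would be central holds: early or late is judged here by the bond orders: on average the two breaking bonds have come 52% of their way at the transition state (early under 40%, late over 60%), which makes it central; the place on the way, in per cent of the stretch, is a second measure.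

Do C5-O6 and C7-C1 change together or one after the other? The blind forecast that C5-O6 would change before C7-C1 along the path holds: along the path C5-O6 changes before C7-C1. C5-O6 is half changed at 37% of the stretch of the path in which the bonds change, and C7-C1 is half changed at 60% of that stretch. At the transition state, C7-C1 is less advanced than C5-O6. As for the shape of the path, the blind forecast that the path would run in one stage holds: along the path the bonds change in one stage.

On the other side of the saddle point, the bonds to look at are again C7-C1 and C5-O6. 99% into the stretch of the path in which the bonds change, the electronic energy at B3LYP-D3(BJ)/def2-SVP in the gas phase stands at 8.4 kcal/mol above the minimum at the reactant end of the path; C7-C1 is 2.38 Å long (bond order 0.08), C5-O6 is 2.48 Å long (0.02). The path goes on beyond the point at 99% of that stretch: the energy there is still 20.2 kcal/mol above the minimum at the product end of the path. The step has a -11.8 kcal/mol reaction energy at B3LYP-D3(BJ)/def2-SVP in the gas phase, in electronic energy, between the minima at the two ends of the path.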